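`C[C@@H:6]1[CH2:7][C:5](c2c(F)c(F)c(F)c(F)c2F)=[N:3]1>>C/[CH:6]=[N:3]\[C:5](c1c(F)c(F)c(F)c(F)c1F)=[CH2:7]`

`CCOC(=O)[C:5]1=[N:3][C@@H:6](C)[CH2:7]1>>CCOC(=O)[C:5](/[N:3]=[CH:6]\C)=[CH2:7]`

The two reactions drawn here belong to one class: read from left to right, each is a four-electron ring opening of a 1-azetine.

The single change in constitution between the two structures is the group on C5: the pentafluorophenyl member carries a pentafluorophenyl ring there, bonded through one ring carbon, and the ethoxycarbonyl member carries an ethoxycarbonyl group, bonded through its carbonyl carbon. Apart from the reactants' opposite configurations at C6, which have no bearing on the barriers, all else in the drawings is common to the two reactions, and one account of the bonds serves for both. Each reactant is a four-membered ring of one nitrogen and three carbons. In that ring C5 is double-bonded to N3, N3 is singly bonded to C6, C6 bears a methyl group and a hydrogen and is a stereocentre, and C7, a methylene carbon, links C6 and C5. C7-C6 breaks, and it is the one bond that breaks; no bond forms between atoms that are unbonded in the reactant. C5-N3 drops to a single bond. N3-C6 rises to a double bond. C7-C5 rises to a double bond. The varied group stands directly on C5. That atom keeps its three neighbours, N3, C7 and the group, and it is neither end of the breaking bond; it is next to C7, which is one end of that bond. Each product is an open chain: the methylene carbon C7 is double-bonded to C5, C5 is singly bonded to N3, and N3 is double-bonded to C6, which bears the methyl group and a hydrogen.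

The kind of energy and the level stay the same throughout: electronic energy, at B3LYP-D3(BJ)/def2-SVP; one set of geometries, from the gas phase, serves both media; a barrier means, for both members, the height above the reactant at its lowest located minimum; at 1.0 kcal/mol or less a gap counts as too close to call. In the gas phase the barrier is 38.8 kcal/mol for the pentafluorophenyl member and 37.3 kcal/mol for the ethoxycarbonyl member; the gap is 1.5 kcal/mol, and the lower barrier is the ethoxycarbonyl member's. For the pentafluorophenyl member the barrier in a conductor-like polarizable continuum model of acetonitrile is 39.1 kcal/mol, for the ethoxycarbonyl member it is 37.2 kcal/mol; the ethoxycarbonyl member's is the lower by 1.9 kcal/mol. The barriers move by +0.3 kcal/mol for the pentafluorophenyl member and by -0.1 kcal/mol for the ethoxycarbonyl member between the gas phase and the conductor-like model of acetonitrile; taken as the ethoxycarbonyl member's barrier less the pentafluorophenyl member's, the gap is -1.5 kcal/mol in the gas phase and -1.9 kcal/mol in the conductor-like model of acetonitrile, a move of 0.4 kcal/mol. Among 399 counted pairs that 336 reactions of the class form, the same change of medium moves a barrier by 0.4 kcal/mol in the median and a pair's gap by 0.4 kcal/mol, sizes without sign; eight of ten gaps move by 0.9 kcal/mol or less; the order that is called in the gas phase, in 266 pairs, stands in the conductor-like model of acetonitrile in 248, is turned round in none and is too close to call in 18; the count takes in this pair too. Where a further pair of the class comes in, what the gap is in the gas phase serves as the estimate in the conductor-like model of acetonitrile, and eight of ten stay within 0.9 kcal/mol of that; a single barrier moves no further here than a gap: 0.4 kcal/mol in the median against 0.4 kcal/mol; these numbers leave aside how near the continuum model comes to the truth. For this pair the gap's move is 0.4 kcal/mol: within the 0.9 kcal/mol that covers eight cases of ten; the pair's order holds: the ethoxycarbonyl member has the lower barrier in the gas phase and in the conductor-like model of acetonitrile.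

How often such an estimate holds was counted on some computed cases of the class; for further cases it may hold less often.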